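Read the groups off the drawing: `O=[N+]([O-])c1cccc([C:9]#[N+:6][CH-:3][C:2](C(F)(F)F)=[CH2:1])c1>>O=[N+]([O-])c1cccc([C:9]2=[N:6][CH:3]=[C:2](C(F)(F)F)[CH2:1]2)c1`. C9 carries an aryl ring with a nitro group meta to it, and it is joined by a triple bond to N6. N6 bears a formal plus charge and has C3 as its other neighbour. C3 carries one hydrogen and a formal minus charge. Next to it stands C2, which holds a trifluoromethyl group and is double-bonded to C1, a methylene end with two hydrogens. The step drawn here, read from left to right, is a 1,5-electrocyclisation of a C-vinyl nitrile ylide.

The reactant is an open chain running from C9 through N6, C3 and C2 to C1, and the two ends of that chain are the atoms that join. C9-C1 forms as the new bond. As drawn, C9-N6 goes from a triple to a double bond, C2-C1 drops to a single bond, and C3-C2 rises to a double bond. The product `O=[N+]([O-])c1cccc([C:9]2=[N:6][CH:3]=[C:2](C(F)(F)F)[CH2:1]2)c1` is neutral as drawn and has a new five-membered ring containing one nitrogen. In that ring, C1 is a methylene carbon between C9 and C2, and C9 bears the aryl ring.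

On geometries from B3LYP-D3(BJ)/def2-SVP throughout: electronic energies in the gas phase, with barriers from the reactant at its lowest located minimum. At B3LYP-D3(BJ)/def2-SVP this step's barrier is 13.2 kcal/mol, at B3LYP-D3(BJ)/def2-TZVP 11.5 kcal/mol: a move by -1.7 kcal/mol. The 145 steps of its class computed alike show -0.6 kcal/mol in the median for that change, eight of ten between -1.0 kcal/mol and -0.4 kcal/mol: this step lies under the lower end of that span. What carries over to a next step computed alike is the barrier at B3LYP-D3(BJ)/def2-SVP plus the class's median, with an allowance of 0.4 kcal/mol, as an estimate of the barrier at B3LYP-D3(BJ)/def2-TZVP: in the class itself that held for eight of ten or more of the steps. Taken as it is, this step's barrier at B3LYP-D3(BJ)/def2-SVP misses the one at B3LYP-D3(BJ)/def2-TZVP by 1.7 kcal/mol; adding the median gives 12.6 kcal/mol and leaves 1.1 kcal/mol: outside the allowance. This step is not among the 145 steps counted.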